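We start at the board with the reaction as drawn: `Fc1cc(F)cc([CH2:5][OH:7])c1.C[CH:6]=[O:1]>>Fc1cc(F)cc([CH:5]=[O:7])c1.C[CH2:6][OH:1]`. C5 carries H5, the hydroxyl oxygen O7 and a ring with two fluorine atoms. H7 sits on O7. C6 carries a methyl group and a hydrogen, and it is doubly bonded to O1. Reading across the arrow, H5-C5 and O7-H7 break, while H5-C6 and H7-O1 form. C5-O7 rises to a double bond and C6-O1 drops to a single bond.

The step drawn here, read from left to right, is an uncatalysed transfer of two hydrogens from an alcohol to a carbonyl group.

What would we make of this from the structures alone? The forecaster pictured C5 handing H5 to C6 as a hydride and O7 handing H7 to O1 as a proton. It reasoned that both transfers could happen in one event through one saddle point, with no intermediate along the way. It reasoned that such a transfer would be costly with no metal or acid to polarize the carbonyl. It argued that the two fluorines should make H5 harder to release from C5. The forecaster expected the reaction to be close to thermoneutral, so the transition state should sit roughly midway between the two ends. It thought the proton H7 would move easily between two oxygens, so H7 should be shared with O1 while H5 would still be bound to C5. It concluded that the H7-O1 change should come ahead of the H5-C6 change.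

Now we walk the path. Energies are given in electronic energy at B3LYP-D3(BJ)/def2-SVP in the gas phase and a barrier is counted from the complex of the two partners, unless something else is named. The bond orders are of Wiberg's kind, in the IAO basis.

Our eyes go to H5-C6 and H7-O1: 1% into the stretch of the path in which the bonds change, the electronic energy at B3LYP-D3(BJ)/def2-SVP in the gas phase stands at 12.3 kcal/mol above the complex of the two partners; H5-C6 is 1.90 Å long (bond order 0.05), H7-O1 is 1.61 Å long (0.11), H5-C5 is 1.11 Å long (0.87), O7-H7 is 0.98 Å long (0.76).

Where does the transition state lie? The transition state comes at 49% of the stretch of the path in which the bonds change. At H5 and H7, 49% into the stretch of the path in which the bonds change, the electronic energy at B3LYP-D3(BJ)/def2-SVP in the gas phase stands at 29.8 kcal/mol above the complex of the two partners; H5-C6 is 1.35 Å long (bond order 0.45), H7-O1 is 1.20 Å long (0.43), H5-C5 is 1.35 Å long (0.46), O7-H7 is 1.18 Å long (0.45).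

Over that saddle the calculation gives a barrier of 35.2 kcal/mol at ωB97M-V/def2-TZVP//B3LYP-D3(BJ)/def2-SVP in the gas phase, in electronic energy, above the complex of the two partners. For the path we are walking we have a barrier of 29.8 kcal/mol at B3LYP-D3(BJ)/def2-SVP in the gas phase, in electronic energy, above the complex of the two partners. The blind forecast of 36.0 kcal/mol for the barrier in electronic energy above the complex of the two partners at B3LYP-D3(BJ)/def2-SVP in the gas phase lies 6.2 kcal/mol over the calculated value.

How do the bonds stand against one another at the saddle? H5-C6, H7-O1, H5-C5 and O7-H7 are about equally far along at the transition state. The blind forecast that the transition state would be central holds: judged by how far the bond changes have come at the transition state, 49% on average (under 40% early, over 60% late), the transition state is central; the per cent of the stretch says where it lies on the way, which is another measure.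

Do H5-C6 and H7-O1 change together or one after the other? The blind forecast that H7-O1 would change before H5-C6 along the path stays open: the calculation does not settle it.

As for the shape of the path, the forecast that the path would run in one stage holds: the path has a single stage.

We now look at H5-C5 and O7-H7: 96% into the stretch of the path in which the bonds change, the electronic energy at B3LYP-D3(BJ)/def2-SVP in the gas phase stands at 10.7 kcal/mol above the complex of the two partners; H5-C6 is 1.11 Å long (bond order 0.87), H7-O1 is 0.98 Å long (0.77), H5-C5 is 1.86 Å long (0.06), O7-H7 is 1.64 Å long (0.10).

At 96% of that stretch the path is not yet at its end: the energy there lies 13.2 kcal/mol above the minimum at the product end of the path. The calculation gives a reaction energy of -2.5 kcal/mol at B3LYP-D3(BJ)/def2-SVP in the gas phase, in electronic energy, between the minima at the two ends of the path.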